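Two molecules on the left, one ring on the right: `CC[C:4]#[N+:3][CH2-:2].O=[N+]([O-])c1ccc([C:9]#[CH:7])cc1>>CC[C:4]1=[N:3][CH2:2][CH:7]=[C:9]1c1ccc([N+](=O)[O-])cc1`. The forecaster thought first of the carbon at the end of the ylide. It reasoned that the negative charge would sit mainly on C2, and that C2 should therefore be the strongly nucleophilic end, a conclusion that is probably mistaken, since the more nucleophilic end of a simple nitrile ylide is usually the nitrile carbon, here C4.

I stop and read the drawing myself before I follow that thought. C2 is a methylene end bonded to N3. N3 is bonded to C4, and C4 carries the ethyl group. C7 is the terminal carbon of the triple bond. C9 is the inner carbon, and it carries the ring with the nitro group. Two bonds form, C4-C9 and C2-C7. The product holds a five-membered ring.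

The step drawn here, read from left to right, is a 1,3-dipolar cycloaddition of a nitrile ylide to an alkyne. Partner A is `[CH2-:2][N+:3]#[C:4]CC`, which bears C2, N3 and C4, and partner B is `[CH:7]#[C:9]c1ccc([N+](=O)[O-])cc1`, which bears C7 and C9.

Now back to the forecaster's line of thought. The forecaster judged the ylide to be among the most electron-rich dipoles. It expected the nitrophenyl group to pull density out of the triple bond. It reasoned that C7 would then be the more electrophilic site. Pairing C2 with C7 should make C2-C7 the leading bond. C4-C9 would be the trailing one. An electron-rich dipole meeting an electron-poor alkyne should face a low barrier. The forecaster expected a large driving force too. A low barrier with a large driving force would place the transition state early. The forecaster pictured both forming bonds still long at the saddle point. C2-C7 should be near the usual distance for a developing carbon-carbon bond. C4-C9 should be considerably longer.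

Now I turn to the calculation, one item at a time. One convention comes ahead of any energy: unless the sentence names something else, read every energy as electronic energy at ωB97M-V/def2-TZVP on geometries from B3LYP-D3(BJ)/def2-SVP in the gas phase and every barrier as measured from the separated molecules. I start with the frontier orbitals of the separate partners. Partner A has the HOMO of partner A at -5.3 eV at B3LYP-D3(BJ)/def2-SVP and the LUMO of partner A at -0.1 eV at B3LYP-D3(BJ)/def2-SVP. Partner B has the HOMO of partner B at -7.3 eV at B3LYP-D3(BJ)/def2-SVP and the LUMO of partner B at -2.8 eV at B3LYP-D3(BJ)/def2-SVP. Pairing them crosswise, the gap from the HOMO of partner B to the LUMO of partner A at B3LYP-D3(BJ)/def2-SVP, 7.2 eV, is larger than the gap from the HOMO of partner A to the LUMO of partner B at B3LYP-D3(BJ)/def2-SVP, 2.5 eV.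

Next, the saddle point itself. I want to know it is a real one. The optimised structure has a single imaginary frequency of 294i cm-1, and the path runs in one stage. Now the height of that point. The calculation gives a barrier that comes to 4.8 kcal/mol in electronic energy above the separated molecules at ωB97M-V/def2-TZVP//B3LYP-D3(BJ)/def2-SVP in the gas phase. The blind forecast of 7.0 kcal/mol for the barrier in electronic energy above the separated molecules at ωB97M-V/def2-TZVP//B3LYP-D3(BJ)/def2-SVP in the gas phase proved 2.2 kcal/mol too high. The other end of the step comes next. For the whole step I note a reaction energy of -96.5 kcal/mol in electronic energy between the separate, relaxed molecules of the two sides at ωB97M-V/def2-TZVP//B3LYP-D3(BJ)/def2-SVP in the gas phase.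

Now the two forming bonds, one at a time. I take the bond at the ethyl-bearing carbon. The optimised structure has C4-C9 at 2.57 Å at the transition state. On this distance, the forecast of 2.75 Å for C4-C9 proved 0.18 Å too long. Then the bond at the terminal alkyne carbon. The same structure shows C2-C7 at 2.43 Å. The forecast of 2.25 Å for C2-C7 proved 0.18 Å too short. For scale, I write down C4-C9 at 1.50 Å at the product end of the path and C2-C7 at 1.50 Å.

One more convention before I go on: bond orders are Wiberg bond orders in the IAO basis and charges are IAO charges, at B3LYP-D3(BJ)/def2-SVP. The saddle point carries C4-C9 with a bond order of 0.13 at the transition state and C2-C7 with a bond order of 0.23. The old bonds have moved as well, and I read C9-C7 with a bond order of 2.60 and C2-N3 with a bond order of 1.41. The motion across the saddle point comes next. C4-C9 makes up 17% of the stretching of the two forming bonds in the imaginary mode, and C2-C7 makes up 83% of the stretching of the two forming bonds in the imaginary mode. Now I measure against the whole path. C4-C9 has made 12% of its change in bond order at the transition state, and C2-C7 has made 22% of its change in bond order. On average the two forming bonds stand at 17% of their change in bond order. The blind forecast that the transition state would be early holds: the saddle point is early.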